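`O=[S:4]1(=O)[CH2:1][CH:3]=[CH:7][CH2:6]1>>O=[S:4]=O.[CH2:1]=[CH:3][CH:7]=[CH2:6]`

`N#Cc1ccc([C:7]2=[CH:3][CH2:1][S:4](=O)(=O)[CH2:6]2)cc1>>N#Cc1ccc([C:7]([CH:3]=[CH2:1])=[CH2:6])cc1.O=[S:4]=O`

The pair shown is made of two reactions of a single class: each time, from left to right as drawn, a cheletropic loss of sulfur dioxide from a 3-sulfolene to a diene.

The single change between the two structures lies at C7: the hydrogen member has a hydrogen atom on this carbon, and the 4-cyanophenyl member has a 4-cyanophenyl group. The left-hand side of each reaction holds one molecule, a five-membered ring of S4, C1, C3, C7 and C6, with two oxygen atoms on S4 and a double bond between C3 and C7. The right-hand side holds two molecules: sulfur dioxide, made up of S4 and its two oxygen atoms, and an open chain of C1, C3, C7 and C6. In both reactions, C1-S4 and C6-S4 break, and the ring is gone. C1-C3 rises to a double bond, and so does C7-C6. C3-C7 drops to a single bond.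

In the 4-cyanophenyl member, a ring carbon of the group is bonded directly to C7, so the group sits on an atom whose bonds change. C7 is an end of both C3-C7 and C7-C6, and it is next to C6, an end of the broken bond C6-S4. The cyano group is further off, on the far side of the benzene ring, opposite the carbon bonded to C7. On the right-hand side, the 4-cyanophenyl group stands on C7 of the diene, an inner carbon of the chain, between C3 and C6. The sulfur dioxide holds no part of it.

Reaction energies are ranked with their signs, the more negative being the lower, and not ranked at 1.0 kcal/mol or less apart; neither the level nor the medium changes: each number is a reaction energy at B3LYP-D3(BJ)/def2-SVP in the gas phase; a reaction energy is, for both members, the difference between the separate, relaxed molecules of the two sides, left-hand side subtracted from right-hand side; neither kind of energy has structures of its own: structures and harmonic frequencies are those of B3LYP-D3(BJ)/def2-SVP; the zero-point-corrected energy of a molecule is its electronic energy together with what its harmonic vibrations hold at absolute zero.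

In electronic energy, 6.0 kcal/mol is computed as the reaction energy of the hydrogen member, 8.6 kcal/mol as that of the 4-cyanophenyl member; the difference comes to 2.6 kcal/mol, and the lower value belongs to the hydrogen member.

For the reaction energy in the zero-point-corrected energy the calculation returns 2.2 kcal/mol for the hydrogen member and 5.1 kcal/mol for the 4-cyanophenyl member: the hydrogen member is lower in reaction energy by 2.9 kcal/mol.

On paper, the 4-cyanophenyl member's reaction forwards and the hydrogen member's backwards add up to an exchange, whose energy is the 4-cyanophenyl member's reaction energy less the hydrogen member's.

The hydrogen member's reaction energy shifts by -3.8 kcal/mol between electronic energy and the zero-point-corrected energy; the 4-cyanophenyl member's shifts by -3.5 kcal/mol; the difference between the two changes by 0.3 kcal/mol, from +2.6 kcal/mol to +2.9 kcal/mol.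

For 406 counted pairs from 286 reactions of the class, the median shift of a reaction energy is 3.5 kcal/mol in size, the median change of a difference 0.2 kcal/mol; eight in ten differences change by 0.3 kcal/mol or less; a lower member is named in electronic energy in 299 pairs; in the zero-point-corrected energy that member stays lower in 292, gives way in none, and the call is too close in 7; this pair was itself counted for the class.

Given a further pair from this class, the difference in the zero-point-corrected energy can be put equal to the one in electronic energy, a rule that is off by 0.3 kcal/mol or less eight times out of ten; in 292 of the 299 ranked pairs the lower member stays the same; a difference changes by 0.2 kcal/mol in the median, a reaction energy on its own shifts by 3.5 kcal/mol: at least twice as much; the counts compare one setting with the other and give no verdict on the harmonic treatment.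

In this pair the difference changes by 0.3 kcal/mol, within the rule's 0.3 kcal/mol; in electronic energy as in the zero-point-corrected energy, the lower reaction energy belongs to the hydrogen member.

How often such an estimate holds was counted on some computed cases of the class; for further cases it may hold less often.

With the geometries unchanged, a better level, ωB97M-V/def2-TZVP, gives electronic reaction energies of +16.6 kcal/mol for the hydrogen member and +17.6 kcal/mol for the 4-cyanophenyl member. By those values the two reaction energies are too close to rank.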